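`FC(F)(F)[C:5]#[N+:6][S-:3].C1C[C:1](=[O:9])CCO1`

A trifluoromethyl group sits on C5 of the nitrile sulfide, and two methylene groups of the ketone's ring sit on its carbonyl carbon C1: `FC(F)(F)[C:5]#[N+:6][S-:3].C1C[C:1](=[O:9])CCO1>>FC(F)(F)[C:5]1=[N:6][S:3][C:1]2(CCOCC2)[O:9]1`.

As drawn, from left to right, this step is a 1,3-dipolar cycloaddition of a nitrile sulfide to a carbonyl group.

What are the two molecules on the left? In the nitrile sulfide, C5 is triply bonded to N6, and N6 is bonded to S3. N6 carries a formal positive charge and S3 a formal negative charge. The ketone is a six-membered ring with one ether oxygen; on each side, two methylene groups separate that oxygen from the carbonyl carbon.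

What stands on the right? One spiro molecule without formal charges. Its two rings share a single carbon. One ring is the six-membered ring of the ketone, and the other is a new five-membered ring.

Which atoms make up the new ring? It runs from C1 through S3, N6, C5 and O9 and back to C1. C1 now bears S3, O9 and the two methylene groups.

Which bonds change? C5-O9 forms, joining the nitrile carbon to the carbonyl oxygen. S3-C1 forms, joining the sulfur to the carbonyl carbon. O9-C1 drops to a single bond. C5-N6 drops to a double bond.

The energies are electronic, in the gas phase; one set of geometries, optimised at B3LYP-D3(BJ)/def2-SVP, serves both levels; by reaction energy is meant the difference between the separate, relaxed molecules of the two sides. From B3LYP-D3(BJ)/def2-SVP to ωB97M-V/def2-TZVP this step's reaction energy goes from -39.0 kcal/mol to -47.8 kcal/mol: the reaction energy shifts by -8.8 kcal/mol. Over 63 counted steps of this class, the same change of level shifts the reaction energy by -8.3 kcal/mol in the median, by -10.0 kcal/mol to -6.9 kcal/mol in eight of ten; among those counted, this step lies inside that span. As to a further step of the class, take 8.3 kcal/mol off the value at B3LYP-D3(BJ)/def2-SVP, and the result estimates its reaction energy at ωB97M-V/def2-TZVP, usually to within 1.7 kcal/mol, that span's farthest reach from its median; the margin is on the shift between the two levels alone, not on how accurate either level is. Applied to this step, the rule turns -39.0 kcal/mol into -47.3 kcal/mol (less 8.3 kcal/mol); at ωB97M-V/def2-TZVP the calculation gives -47.8 kcal/mol, a gap of 0.5 kcal/mol, inside the margin.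

How often such an estimate holds was counted on some computed cases of the class; for further cases it may hold less often.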